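Let us begin with what is drawn on the board: `COC/[CH:6]=[CH:4]/[CH:5]=[CH2:2].CCC[CH:1]=[O:3]>>CCC[C@@H:1]1[CH2:2][CH:5]=[CH:4][C@H:6](COC)[O:3]1`. C6 carries a methoxymethyl group and sits at one end of the diene, while C2 at the other end is a bare methylene. C1 carries a propyl chain, and O3 is its carbonyl oxygen. As drawn, from left to right, this step is a hetero-Diels-Alder reaction of a diene with a heterodienophile.

C2-C1 and C6-O3 are the two new bonds, and the product ring has six atoms. In the drawing, C1-O3, C2-C5 and C4-C6 each drop to a single bond, and C5-C4 rises to a double bond. The saddle point is endo, with the propyl chain as the reference group, and its reacting atoms form a ring of six.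

What would one expect from these structures? The forecaster reasoned that neither partner would be activated. It reasoned that an aldehyde carbonyl with only an alkyl chain would be a poor electrophile. The forecaster thought that the methoxymethyl group would donate at best weakly through its saturated carbon. The forecaster argued that the strong carbonyl double bond would demand considerably more energy than the all-carbon analogue. The forecaster thought that the step would still run downhill, with a smaller payoff than a hydrocarbon analogue would give.

Here we fix our convention: unless something else is named, an energy here is an electronic energy at ωB97M-V/def2-TZVP on geometries from B3LYP-D3(BJ)/def2-SVP in the gas phase and a barrier is counted from the separated molecules.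

Now the height of the saddle point. The blind forecast of 32.0 kcal/mol for the barrier in electronic energy above the separated molecules at ωB97M-V/def2-TZVP//B3LYP-D3(BJ)/def2-SVP in the gas phase turned out 9.3 kcal/mol too high. The calculation gives a barrier that comes to 22.7 kcal/mol above the separated molecules, in electronic energy at ωB97M-V/def2-TZVP//B3LYP-D3(BJ)/def2-SVP in the gas phase.

The same saddle point also carries a barrier that comes to 23.1 kcal/mol above the complex of the two partners, in electronic energy at ωB97M-V/def2-TZVP//B3LYP-D3(BJ)/def2-SVP in the gas phase.

How far apart do the two zeros lie? Counted from the complex of the two partners the barrier in electronic energy at B3LYP-D3(BJ)/def2-SVP in the gas phase is 2.2 kcal/mol higher than counted from the separated molecules. One caution: in a basis of this size each partner borrows the other's basis functions once the two are close, which lowers the complex and the transition state by a few kcal/mol against the separated molecules (basis-set superposition).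

Now we keep every geometry in place and change only the method. The barrier in electronic energy above the separated molecules in the gas phase, always with the saddle point and the minima on both sides as optimised at B3LYP-D3(BJ)/def2-SVP, comes to 16.7 kcal/mol at B3LYP-D3(BJ)/def2-SVP, 22.9 kcal/mol at M06-2X/def2-TZVP, 18.8 kcal/mol at PBE0-D3(BJ)/def2-TZVP, 22.2 kcal/mol at ωB97X-D/6-311+G(d,p) and 22.7 kcal/mol at ωB97M-V/def2-TZVP.

We can set each method against the geometry's own level. Set against B3LYP-D3(BJ)/def2-SVP, M06-2X/def2-TZVP//B3LYP-D3(BJ)/def2-SVP raises the barrier, counted from the separated molecules, by 6.2 kcal/mol; both barriers are in electronic energy in the gas phase. Next, set against B3LYP-D3(BJ)/def2-SVP, PBE0-D3(BJ)/def2-TZVP//B3LYP-D3(BJ)/def2-SVP raises the barrier, counted from the separated molecules, by 2.1 kcal/mol; both barriers are in electronic energy in the gas phase. Then, set against B3LYP-D3(BJ)/def2-SVP, ωB97X-D/6-311+G(d,p)//B3LYP-D3(BJ)/def2-SVP raises the barrier, counted from the separated molecules, by 5.5 kcal/mol; both barriers are in electronic energy in the gas phase.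

We finish the barrier with the medium. The barrier, counted from the separated molecules, rises by 1.5 kcal/mol on the way from the gas phase into a conductor-like polarizable continuum model of toluene, at B3LYP-D3(BJ)/def2-SVP, in electronic energy, and the barrier, counted from the separated molecules, rises by 1.8 kcal/mol on the way from the gas phase into the SMD (solvation model based on density) continuum model of toluene, at B3LYP-D3(BJ)/def2-SVP, in electronic energy. With the other solvent, the barrier, counted from the separated molecules, rises by 2.8 kcal/mol on the way from the gas phase into a conductor-like polarizable continuum model of acetonitrile, at B3LYP-D3(BJ)/def2-SVP, in electronic energy, and the barrier, counted from the separated molecules, rises by 2.7 kcal/mol on the way from the gas phase into the SMD (solvation model based on density) continuum model of acetonitrile, at B3LYP-D3(BJ)/def2-SVP, in electronic energy.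

Where does the step lead? The blind forecast of -17.0 kcal/mol for the reaction energy in electronic energy between the separate, relaxed molecules of the two sides at ωB97M-V/def2-TZVP//B3LYP-D3(BJ)/def2-SVP in the gas phase turned out 11.7 kcal/mol too high. The path has a reaction energy of -20.3 kcal/mol between the minima at the two ends of the path, in electronic energy at ωB97M-V/def2-TZVP//B3LYP-D3(BJ)/def2-SVP in the gas phase. We also write down a reaction energy of -18.3 kcal/mol between the minima at the two ends of the path, in electronic energy at B3LYP-D3(BJ)/def2-SVP in the gas phase. The board ends with a reaction energy of -28.7 kcal/mol between the separate, relaxed molecules of the two sides, in electronic energy at ωB97M-V/def2-TZVP//B3LYP-D3(BJ)/def2-SVP in the gas phase.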